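I start with the drawing: `COc1ccc(/[CH:2]=[S+:3]/[O-:6])cc1.FC(F)(F)[C:9]#[CH:4]>>COc1ccc([C@H:2]2[S:3][O:6][CH:4]=[C:9]2C(F)(F)F)cc1`. C2 carries one hydrogen and a benzene ring with a methoxy group para to it. C2 is double-bonded to S3, which bears a formal plus charge and holds O6, which bears a formal minus charge. On the other molecule, C9 carries the trifluoromethyl group. C4 is the terminal alkyne carbon and carries a hydrogen. I commit to the drawn changes. C2-C9 and O6-C4 are the two bonds that form. C2-S3 drops to a single bond. C9-C4 drops to a double bond. The product ring holds five atoms: C2, S3, O6, C4 and C9.

As drawn, from left to right, this step is a 1,3-dipolar cycloaddition of a sulfine (a thiocarbonyl oxide) to an alkyne.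

Before any number, I take the forecaster's reasoning. The forecaster judged the sulfine a moderately reactive dipole. It reasoned that an alkyne would be a poor partner because its pi system would be stiff. It reasoned that the trifluoromethyl group and the donor on the dipole should bring the frontier orbitals closer. It argued that the step would trade a weak carbon-sulfur pi bond and one alkyne pi bond for a carbon-carbon and a carbon-oxygen sigma bond. It expected the lost conjugation with the aryl ring and the weak sulfur-oxygen single bond to temper the energy released.

Now I need an energy. The level is ωB97M-V/def2-TZVP//B3LYP-D3(BJ)/def2-SVP in the gas phase and the energies are given in electronic energy, unless something else is named; a barrier is counted from the separated molecules. For the climb to the saddle point, the calculation gives a barrier of 14.0 kcal/mol in electronic energy above the separated molecules at ωB97M-V/def2-TZVP//B3LYP-D3(BJ)/def2-SVP in the gas phase. The blind forecast of 18.0 kcal/mol for the barrier in electronic energy above the separated molecules at ωB97M-V/def2-TZVP//B3LYP-D3(BJ)/def2-SVP in the gas phase came out 4.0 kcal/mol too high.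

I go on through the kinds of energy, one at a time. With zero-point energy I arrive at a barrier of 15.1 kcal/mol in electronic energy with zero-point energy above the separated molecules at ωB97M-V/def2-TZVP//B3LYP-D3(BJ)/def2-SVP in the gas phase. Enthalpy gives a barrier of 14.6 kcal/mol in enthalpy above the separated molecules at ωB97M-V/def2-TZVP//B3LYP-D3(BJ)/def2-SVP in the gas phase. Harmonic free energy brings a barrier of 27.8 kcal/mol in free energy (harmonic, 1 atm) above the separated molecules at ωB97M-V/def2-TZVP//B3LYP-D3(BJ)/def2-SVP in the gas phase. With the low modes after Grimme I get a barrier of 28.6 kcal/mol in free energy (low modes after Grimme, 1 atm) above the separated molecules at ωB97M-V/def2-TZVP//B3LYP-D3(BJ)/def2-SVP in the gas phase.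

One choice remains. A standard state is the reference at which every species is counted when a free energy is quoted: a fixed molarity for a dissolved species, a fixed pressure for a gas. Now I take the molar standard state. The harmonic treatment there leaves a barrier of 25.9 kcal/mol in free energy (harmonic, 1 M) above the separated molecules at ωB97M-V/def2-TZVP//B3LYP-D3(BJ)/def2-SVP in the gas phase. The low modes after Grimme leave a barrier of 26.7 kcal/mol in free energy (low modes after Grimme, 1 M) above the separated molecules at ωB97M-V/def2-TZVP//B3LYP-D3(BJ)/def2-SVP in the gas phase.

Now I turn to where the step leads. I read a reaction energy in electronic energy between the separate, relaxed molecules of the two sides at ωB97M-V/def2-TZVP//B3LYP-D3(BJ)/def2-SVP in the gas phase that comes to -58.9 kcal/mol. The blind forecast of -36.0 kcal/mol for the reaction energy in electronic energy between the separate, relaxed molecules of the two sides at ωB97M-V/def2-TZVP//B3LYP-D3(BJ)/def2-SVP in the gas phase came out 22.9 kcal/mol too high. I also find a reaction energy in electronic energy between the minima at the two ends of the path at ωB97M-V/def2-TZVP//B3LYP-D3(BJ)/def2-SVP in the gas phase that comes to -53.1 kcal/mol. I note a reaction energy in electronic energy between the minima at the two ends of the path at B3LYP-D3(BJ)/def2-SVP in the gas phase that comes to -59.9 kcal/mol.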